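Exam question: what is the barrier of the step `O=[C:7]1[CH:6]=[C:3](c2ccncc2)[CH2:8]1>>O=[C:7]=[CH:6][C:3](c1ccncc1)=[CH2:8]`, and on what does the number quoted for it depend?

C7-C8 is the one bond that has to break, and no pair of atoms gets a new bond. In the drawing, C7-C6 rises to a double bond, C3-C8 rises to a double bond and C6-C3 drops to a single bond. The reactant holds a four-membered ring with a carbonyl group in it. The product is an open chain: C7 carries its oxygen and has a double bond on each side, and C8 is a methylene end. The nitrogen-containing ring stands on C3 in both drawings.

As drawn, from left to right, this step is an electrocyclic ring opening of a cyclobutenone to a vinylketene.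

Three things stay open. How high does the saddle point lie? From which starting point is that height counted? How far does the number move when the electronic method or the surrounding medium changes?

For this answer, unless something else is named, an energy here is an electronic energy at ωB97M-V/def2-TZVP on geometries from B3LYP-D3(BJ)/def2-SVP in the gas phase and a barrier is counted from the reactant at its lowest located minimum. On that convention the calculation finds a 27.7 kcal/mol barrier in electronic energy above the reactant at its lowest located minimum at ωB97M-V/def2-TZVP//B3LYP-D3(BJ)/def2-SVP in the gas phase.

The starting point is the first thing to settle. One molecule reacts here, with no partner to separate from it, and the path has a minimum at its reactant end. Counted there, the step has a 27.7 kcal/mol barrier in electronic energy above the minimum at the reactant end of the path at ωB97M-V/def2-TZVP//B3LYP-D3(BJ)/def2-SVP in the gas phase.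

The second point is the method. The structures stay as they are, and only the energy evaluation is exchanged. Keeping the structures of the saddle point and of the minima on both sides as B3LYP-D3(BJ)/def2-SVP gave them, the barrier in electronic energy above the reactant at its lowest located minimum in the gas phase is 25.2 kcal/mol at B3LYP-D3(BJ)/def2-SVP, 27.3 kcal/mol at M06-2X/6-311+G(d,p), 30.0 kcal/mol at ωB97X-D/def2-SVP and 27.7 kcal/mol at ωB97M-V/def2-TZVP. Each other level can now be set against the one that produced the geometries. In electronic energy in the gas phase, the change from B3LYP-D3(BJ)/def2-SVP to M06-2X/6-311+G(d,p)//B3LYP-D3(BJ)/def2-SVP raises the barrier, counted from the reactant at its lowest located minimum, by 2.1 kcal/mol. The same reference serves for the next shift. In electronic energy in the gas phase, the change from B3LYP-D3(BJ)/def2-SVP to ωB97X-D/def2-SVP//B3LYP-D3(BJ)/def2-SVP raises the barrier, counted from the reactant at its lowest located minimum, by 4.8 kcal/mol.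

The third point is the medium: a continuum now surrounds the molecule. The first solvent comes in two treatments. Going from the gas phase to a conductor-like polarizable continuum model of acetonitrile at B3LYP-D3(BJ)/def2-SVP, in electronic energy, raises the barrier, counted from the reactant at its lowest located minimum, by 2.0 kcal/mol, and going from the gas phase to the SMD (solvation model based on density) continuum model of acetonitrile at B3LYP-D3(BJ)/def2-SVP, in electronic energy, raises the barrier, counted from the reactant at its lowest located minimum, by 2.7 kcal/mol. The second solvent is treated in the same two ways. Going from the gas phase to a conductor-like polarizable continuum model of toluene at B3LYP-D3(BJ)/def2-SVP, in electronic energy, raises the barrier, counted from the reactant at its lowest located minimum, by 1.1 kcal/mol, and going from the gas phase to the SMD (solvation model based on density) continuum model of toluene at B3LYP-D3(BJ)/def2-SVP, in electronic energy, raises the barrier, counted from the reactant at its lowest located minimum, by 2.0 kcal/mol.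

What remains is where the step leads: the open chain `C=C(C=C=O)c1ccncc1`, set against the ring `O=C1C=C(c2ccncc2)C1`. The step has a reaction energy of 0.2 kcal/mol in electronic energy between the minima at the two ends of the path at B3LYP-D3(BJ)/def2-SVP in the gas phase. It also has a reaction energy of 0.9 kcal/mol in electronic energy between the minima at the two ends of the path at ωB97M-V/def2-TZVP//B3LYP-D3(BJ)/def2-SVP in the gas phase.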